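Start with the bonds to be made and broken, and for those you need the drawing in front of you: `Br[C:8]#[N+:9][O-:5].N#CC/[N:2]=[CH:1]/c1ccccc1>>N#CC[N:2]1[C:8](Br)=[N:9][O:5][C@H:1]1c1ccccc1`. The step drawn here, read from left to right, is a 1,3-dipolar cycloaddition of a nitrile oxide to an imine.

What has to be made? Two new bonds, C8-N2 and O5-C1, and each joins an atom of one molecule to an atom of the other. And what has to break? You find no drawn link severed outright: C8-N9 drops to a double bond, and N2-C1 drops to a single bond.

What sits at these atoms in the nitrile oxide? C8 carries a bromine atom and its triple bond to N9, N9 carries the positive formal charge, and O5, bound to N9, carries the negative one. Now look at the imine. N2 bears a cyanomethyl group, that is, a methylene carbon with the cyano group on it, and C1 bears a phenyl ring and one hydrogen.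

Where do you end up? Walk round the product and you count a ring of five atoms: N2, C8, N9, O5 and C1. Neither N9 nor O5 carries a formal charge there. C1, with its hydrogen, its phenyl ring, O5 and N2 around it, is a stereocentre, and the drawing gives it one configuration.

One level serves throughout, B3LYP-D3(BJ)/def2-SVP, and the energies are electronic; every barrier is taken from the separated molecules; a solvent model enters by single points alone, on the geometries optimised in the gas phase. This step's barrier stands at 5.3 kcal/mol in the gas phase and at 5.9 kcal/mol in a conductor-like polarizable continuum model of acetonitrile, and the shift is +0.6 kcal/mol. Among the steps counted for the class, 73 in all, the same change of medium shifts the barrier by +2.2 kcal/mol in the median, and by +0.6 kcal/mol to +3.2 kcal/mol in eight of ten; this step, itself counted, lies at the lower edge of that span. For a further step that belongs to this class, add 2.2 kcal/mol to the value in the gas phase, and the result estimates that step's barrier in the conductor-like model of acetonitrile, in most cases within 1.6 kcal/mol, the span's greatest distance from the median; that margin is on the change of medium alone; with 1.6 kcal/mol of margin on 2.2 kcal/mol, eight cases of ten share the sign of the shift, while its size runs from +0.6 kcal/mol to +3.2 kcal/mol. Carried out on this step, the rule gives 5.3 kcal/mol plus 2.2 kcal/mol, that is 7.5 kcal/mol; in the conductor-like model of acetonitrile the calculation finds 5.9 kcal/mol, and that leaves 1.6 kcal/mol, inside the margin; had nothing been added, only 0.6 kcal/mol would lie between the two: this step is served better without the rule.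

How often such an estimate holds was counted on some computed cases of the class; for further cases it may hold less often.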